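Let us begin at the reactant end of the path, before any bond has started to change. You have two separate molecules there, and this is the reaction as drawn: `C[Si](C)(C)[c:5]1[cH:4][cH:2]oc(=O)[cH:3]1.FC(F)[C:7]#[CH:9]>>C[Si](C)(C)[C:5]1=[CH:4][C@H:2]2OC(=O)[C@@H:3]1[CH:9]=[C:7]2C(F)F`. As drawn, from left to right, this step is a Diels-Alder reaction of a 2-pyrone with an alkyne.

What do you see in the pyrone? It is a six-membered ring of five carbons and one oxygen, and one of those carbons carries a carbonyl oxygen outside the ring. Walk round it from the ring oxygen. The neighbour on one side is C2, which bears a hydrogen. Then comes C4, also with a hydrogen, then C5, which carries the trimethylsilyl group, then C3 with a hydrogen, and then the carbonyl carbon, which closes the ring back to the oxygen.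

And the alkyne? Its triple bond runs between C7 and C9. C9 is the terminal carbon and bears a hydrogen, while C7 carries the difluoromethyl group.

Which atoms meet? The labels tell you: C3 goes to C9 and C2 goes to C7, so two bonds form, C3-C9 and C2-C7. Now look at what stands at those four atoms. C2 has the ring oxygen as a neighbour. C3 has the carbonyl carbon as a neighbour, and on its other side C5 with the silyl group. C7 bears the fluorinated group directly, and C9 bears only its hydrogen.

What becomes of the other bonds? No bond breaks as drawn. Inside the old ring, C5-C4 rises to a double bond, while C3-C5 and C4-C2 drop to single bonds. The triple bond C9-C7 drops to a double bond. C2 and C3 each end up with four single bonds, to a hydrogen and to three other atoms.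

What do you have at the product end? C2, C4, C5, C3, C9 and C7 make a closed carbon ring, and the ring oxygen and the carbonyl carbon remain as a bridge from C2 to C3. C5 keeps its trimethylsilyl group and C7 its difluoromethyl group, and each of these two atoms now stands on a carbon-carbon double bond.

At B3LYP-D3(BJ)/def2-SVP in the gas phase: electronic energies, counted from the complex of the two partners; a bond's progress is the share made of its change in Wiberg bond order between the path's two ends. The barrier comes to 22.4 kcal/mol, the reaction energy to -37.5 kcal/mol. At the saddle point C3-C9 measures 2.24 Å (bond order 0.33) and C2-C7 measures 2.24 Å (bond order 0.30). The 157 steps of its class, computed alike, have a median of 33% for how far the two forming bonds have come at the saddle point, and eight of ten lie between 31% and 35%; here it is 32% on the mean: this step lies at the lower edge of that span, within a point of its end. Of these steps the half with a reaction energy of -31.9 kcal/mol or under has its saddle points at a median of 32%, the other half at 34%: in this class the bonds have come less far at the saddle points of the more downhill steps; this step is of the more downhill half. Three classes computed alike, in the order of their median reaction energies, each with that median and with the median of how far the bonds have come at its saddle points: a reduction of a carbonyl group by a borane (hydride from boron to carbon), 143 steps: -41.0 kcal/mol, 31%; this step's class, 157 steps: -31.9 kcal/mol, 33%; a retro-hetero-Diels-Alder loss of carbon dioxide from a 3,6-dihydro-2-pyranone to a diene, 494 steps: -0.4 kcal/mol, 53%. Eight of ten or more of the steps of this step's class keep within 2 points of its median; allow for as much on a next step of the class; less far the more downhill that next step is.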